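`OC[c:6]1[n:11][n:7][cH:1][n:9][n:10]1.C[C:3]#[CH:8]>>C[C:3]1=[CH:8][C@:6]2(CO)[N:11]=[N:7][C@H:1]1[N:9]=[N:10]2`

`OC[c:6]1[n:11][n:7][cH:1][n:9][n:10]1.[CH:8]#[CH:3]>>OC[C@:6]12[N:11]=[N:7][C@H:1]([N:9]=[N:10]1)[CH:3]=[CH:8]2`

The two reactions drawn here belong to one class: read from left to right, each is a Diels-Alder reaction of an azine with an alkyne.

Both the methyl member and the hydrogen member start from the same azine, a six-membered ring of four nitrogen atoms and two carbon atoms. Around this ring the atoms run C6, N11, N7, C1, N9, N10; C6 bears a hydroxymethyl group and C1 a hydrogen atom. The alkyne of each member supplies C3 and C8, joined by a triple bond. In both members two bonds form, C6-C8 and C1-C3, and no bond is drawn as breaking. Within the azine, C6-N10, C6-N11, N9-C1 and N7-C1 drop to single bonds, while N10-N9 and N11-N7 rise to double bonds. C8-C3 is a double bond in each product. The one group that is changed sits on C3, an atom that gains a bond: the methyl member carries a methyl group there, and the hydrogen member a hydrogen atom. C8 bears a hydrogen atom in both members. Each product is bicyclic: C6 and C1 are linked by three bridges of two atoms each, namely N11-N7, N10-N9 and C8-C3.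

Gaps of 1.0 kcal/mol or less are left uncalled; each structure is optimised at B3LYP-D3(BJ)/def2-SVP, and the harmonic frequencies are computed on it at the same level; both members' barriers are counted from the separated molecules; the numbers compared are barriers at B3LYP-D3(BJ)/def2-SVP in the gas phase; 298.15 K and 1 atm, ideal gas, are the conditions of the free energies; from two separated molecules a barrier in free energy also counts the free motion that is lost when the two move as one at the saddle point, which the electronic energy leaves out.

In electronic energy the barrier is 10.7 kcal/mol for the methyl member and 10.7 kcal/mol for the hydrogen member, alike to the tenth and so too close to call.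

The methyl member comes to a barrier of 24.9 kcal/mol in free energy, the hydrogen member to one of 23.5 kcal/mol: the hydrogen member has the lower barrier, by 1.4 kcal/mol.

From electronic energy to free energy the methyl member's barrier moves by +14.2 kcal/mol and the hydrogen member's by +12.8 kcal/mol; with its sign, as the hydrogen member's barrier less the methyl member's, the gap reads 0.0 kcal/mol and then -1.4 kcal/mol: a move of 1.4 kcal/mol.

Taking the counted pairs of the class together, 50 pairs of 50 reactions, by size, the median move is 13.6 kcal/mol for a barrier and 1.3 kcal/mol for a gap, and eight gaps of ten move by 1.7 kcal/mol or less; of the 22 pairs whose gap is called in electronic energy, the order in free energy is the same in 13, the reverse in none and too close to call in 9; this pair is one of those counted.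

If a further pair of this class is in question, the estimate of the gap in free energy is the gap in electronic energy, to within 1.7 kcal/mol in eight cases of ten; the barriers themselves move at least twice as far: 13.6 kcal/mol in the median against 1.3 kcal/mol; these numbers are on the change of the kind of energy alone, not on how true the harmonic treatment is.

Here the gap moves by 1.4 kcal/mol, which is within the allowance of 1.7 kcal/mol; in electronic energy the two are too close to call; in free energy the hydrogen member has the lower barrier.

How often such an estimate holds was counted on some computed cases of the class; for further cases it may hold less often.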